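Groups first, straight off the drawing `CC/[CH:7]=[CH:6]/[C:5](C)=[N+:9]=[N-:4]>>CC[C@H:7]1[CH:6]=[C:5](C)[N:9]=[N:4]1`: C7 carries an ethyl group and a hydrogen, C6 carries a hydrogen, and C5 carries a methyl group and N9, with N4 at the end of the chain. N9 bears the formal plus charge and N4 the formal minus charge.

The step drawn here, read from left to right, is a 1,5-electrocyclisation of a vinyldiazo compound to a 3H-pyrazole.

Now the right-hand side. C7-N4 forms, and that joins C7, C6, C5, N9 and N4 into a five-membered ring. C6-C5 rises to a double bond. C7-C6 drops to a single bond. C5-N9 drops to a single bond. N9-N4 is drawn double on both sides.

Still open for me: how high is the barrier to closing C7-N4, how much does that number differ from level to level, and where does the product lie relative to the reactant at each level?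

For the numbers, here the level is B3LYP-D3(BJ)/def2-SVP in the gas phase, energies are told in electronic energy and a barrier is measured from the reactant at its lowest located minimum, save where something else is named. The saddle point and the minima on both sides were optimised at that level, and every other level in these notes is a single point on those geometries.

Shifts before barriers, each counted from the geometry's own level. For the level with the same functional name and another basis set, in electronic energy in the gas phase, the change from B3LYP-D3(BJ)/def2-SVP to B3LYP/6-31G(d)//B3LYP-D3(BJ)/def2-SVP lowers the barrier, counted from the reactant at its lowest located minimum, by 1.1 kcal/mol (this shift includes the effect of dropping the dispersion correction). Keeping the basis set and switching to another functional name, in electronic energy in the gas phase, the change from B3LYP-D3(BJ)/def2-SVP to PBE0-D3(BJ)/def2-SVP//B3LYP-D3(BJ)/def2-SVP moves the barrier, counted from the reactant at its lowest located minimum, by 0.1 kcal/mol: the two values count as about the same. Two levels then share one functional name and differ in basis set. With the first of them, in electronic energy in the gas phase, the change from B3LYP-D3(BJ)/def2-SVP to M06-2X/6-311+G(d,p)//B3LYP-D3(BJ)/def2-SVP raises the barrier, counted from the reactant at its lowest located minimum, by 2.4 kcal/mol. With the second, in electronic energy in the gas phase, the change from B3LYP-D3(BJ)/def2-SVP to M06-2X/def2-TZVP//B3LYP-D3(BJ)/def2-SVP raises the barrier, counted from the reactant at its lowest located minimum, by 3.7 kcal/mol. Last in my list, in electronic energy in the gas phase, the change from B3LYP-D3(BJ)/def2-SVP to ωB97X-D/def2-TZVP//B3LYP-D3(BJ)/def2-SVP raises the barrier, counted from the reactant at its lowest located minimum, by 1.6 kcal/mol.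

Now the barriers themselves, in the same order. The starting value is a 25.5 kcal/mol barrier in electronic energy above the reactant at its lowest located minimum at B3LYP-D3(BJ)/def2-SVP in the gas phase. The first single point gives a 24.4 kcal/mol barrier in electronic energy above the reactant at its lowest located minimum at B3LYP/6-31G(d)//B3LYP-D3(BJ)/def2-SVP in the gas phase. Next comes a 25.6 kcal/mol barrier in electronic energy above the reactant at its lowest located minimum at PBE0-D3(BJ)/def2-SVP//B3LYP-D3(BJ)/def2-SVP in the gas phase. The pair sharing a functional name has a 27.9 kcal/mol barrier in electronic energy above the reactant at its lowest located minimum at M06-2X/6-311+G(d,p)//B3LYP-D3(BJ)/def2-SVP in the gas phase for its first member. Its second member has a 29.2 kcal/mol barrier in electronic energy above the reactant at its lowest located minimum at M06-2X/def2-TZVP//B3LYP-D3(BJ)/def2-SVP in the gas phase. The list closes with a 27.1 kcal/mol barrier in electronic energy above the reactant at its lowest located minimum at ωB97X-D/def2-TZVP//B3LYP-D3(BJ)/def2-SVP in the gas phase.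

Then the ring against the open chain, level by level. The starting value here is a reaction energy that comes to -8.0 kcal/mol in electronic energy between the reactant and the product, each at its lowest located minimum at B3LYP-D3(BJ)/def2-SVP in the gas phase. The first single point gives a reaction energy that comes to -9.6 kcal/mol in electronic energy between the reactant and the product, each at its lowest located minimum at B3LYP/6-31G(d)//B3LYP-D3(BJ)/def2-SVP in the gas phase. Next comes a reaction energy that comes to -12.4 kcal/mol in electronic energy between the reactant and the product, each at its lowest located minimum at PBE0-D3(BJ)/def2-SVP//B3LYP-D3(BJ)/def2-SVP in the gas phase. The pair opens with a reaction energy that comes to -14.1 kcal/mol in electronic energy between the reactant and the product, each at its lowest located minimum at M06-2X/6-311+G(d,p)//B3LYP-D3(BJ)/def2-SVP in the gas phase. Its second member has a reaction energy that comes to -12.0 kcal/mol in electronic energy between the reactant and the product, each at its lowest located minimum at M06-2X/def2-TZVP//B3LYP-D3(BJ)/def2-SVP in the gas phase. The closing entry is a reaction energy that comes to -13.4 kcal/mol in electronic energy between the reactant and the product, each at its lowest located minimum at ωB97X-D/def2-TZVP//B3LYP-D3(BJ)/def2-SVP in the gas phase.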